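What can be read off the drawing before any number is asked for? The reactant `[H]/[N:1]=[C:10](\N)C[NH:9][CH2:8][OH:6]` has two ends joined by a methylene group. At one end stands C10, doubly bonded to N1, carrying an amino group and the methylene carbon. At the other end stands C8, which bears H8, the hydroxyl oxygen O6 with its hydrogen H6, and the nitrogen N9; N9 in turn is bonded to the methylene carbon. The product is `N[CH:10](C[NH:9][CH:8]=[O:6])[NH2:1]`. Two hydrogens have changed places. O6-H6 breaks and N1-H6 forms. C8-H8 breaks and C10-H8 forms. C8-O6 rises to a double bond, and C10-N1 drops to a single bond. The reacting atoms form a ring of six atoms at the transition state.

What would one expect from these structures alone? The forecaster reasoned that C10 would accept H8 poorly as long as N1 carries no additional hydrogen. It reasoned that moving H6 onto N1 should make C10 a better acceptor, and that O6 should then push H8 away from C8. The forecaster therefore expected O6-H6 to change before C10-H8, and it pictured the path as running in two stages with the transfer of H8 as the second. It thought that the transition state would be central, since the reorganisation at C8 and C10 should be midway when H8 is midway. For the barrier the forecaster weighed a reluctant acceptor against a ring of good geometry and a stabilised product, and it guessed a value accordingly.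

Two conventions have to be known before the path can be followed. On energies: unless something else is named, an energy here is an electronic energy at B3LYP-D3(BJ)/def2-SVP in the gas phase, and a barrier is counted from the minimum at the reactant end of the path. On bonds: by bond order is meant the Wiberg bond order in the IAO basis.

Where do the two hydrogens stand near the reactant end of the path? The calculation finds that 4% into the stretch of the path in which the bonds change, the electronic energy at B3LYP-D3(BJ)/def2-SVP in the gas phase stands at 11.9 kcal/mol above the minimum at the reactant end of the path; C10-H8 is 2.17 Å long (bond order 0.02), N1-H6 is 1.60 Å long (0.18), C8-H8 is 1.13 Å long (0.91), O6-H6 is 0.99 Å long (0.70).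

Which pair of bonds is the one to watch from there? Along the path O6-H6 and N1-H6 change together. In position, O6-H6 reaches half of its change at 30% of the stretch of the path in which the bonds change, and N1-H6 reaches half of its change at 31% of that stretch. What of the bonds to H8? C8-H8 reaches half of its change at 60% of that stretch, and C10-H8 reaches half of its change at 63% of that stretch. Turning to the sequence: the blind forecast that O6-H6 would change before C10-H8 along the path holds: along the path C10-H8 lags behind O6-H6.

Does that sequence divide the path? The forecast that the path would run in two stages does not hold: the path runs in one stage.

Where does the summit lie among these changes? In the calculation, the transition state comes at 54% of the stretch of the path in which the bonds change. The blind forecast that the transition state would be central holds: judged by how far the bond changes have come, the transition state is central.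

How high is that summit? The path's own top gives a barrier of 40.0 kcal/mol in electronic energy above the minimum at the reactant end of the path at B3LYP-D3(BJ)/def2-SVP in the gas phase. A second treatment on the same geometries yields a barrier of 43.3 kcal/mol in electronic energy above the minimum at the reactant end of the path at ωB97M-V/def2-TZVP//B3LYP-D3(BJ)/def2-SVP in the gas phase. As to the height, the blind forecast of 33.0 kcal/mol for the barrier in electronic energy above the minimum at the reactant end of the path at B3LYP-D3(BJ)/def2-SVP in the gas phase was 7.0 kcal/mol too low.

What remains to be looked at beyond the top is H8 between its two carbons, and how far H6 now stands from O6. On the product side, 78% into the stretch of the path in which the bonds change, the electronic energy at B3LYP-D3(BJ)/def2-SVP in the gas phase stands at 27.4 kcal/mol above the minimum at the reactant end of the path; C10-H8 is 1.21 Å long (bond order 0.74), N1-H6 is 1.03 Å long (0.82), C8-H8 is 1.67 Å long (0.16), O6-H6 is 1.70 Å long (0.09).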